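`NC[C:6]1([CH2:5][NH2:2])O[C:7]1=O>>NC[C:6](O[C:7](=O)[NH2:2])=[CH2:5]`. What changes in this step is this: a carbon-nitrogen bond forms, a carbon-carbon bond breaks, a carbon-nitrogen bond breaks and a carbon-carbon single bond becomes a double bond; the class of this step holds steps that start from one molecule, taken from two public data sets and computed anew, that share one pattern of such changes with it. For the class it counts which bonds change and which of them share an atom, nothing else in the molecule; no member has more than 10 non-hydrogen atoms. The bonds to be made and broken are named by their labels: C7-N2 forms, C7-C6 breaks and N2-C5 breaks, while C6-C5 rises to a double bond. The reactant is an alpha-lactone, a three-membered ring of C6, C7 and one oxygen atom, with a carbonyl oxygen on C7. C6 is a ring carbon with no hydrogen: beyond the ring oxygen and C7, it carries two aminomethyl groups. In one of these groups, the methylene carbon C5 holds the primary amino nitrogen N2, and these two atoms are the reacting ones; the other group has no labelled atom. N2 bears two hydrogens and C5 bears two. At the saddle point, the reacting atoms C7, N2, C5 and C6 form a ring of four atoms. The product is an open-chain carbamate: C7 now bears N2 as an amino group beside its carbonyl oxygen and the oxygen that links it to C6, and C5 is a terminal methylene end, doubly bonded to C6. On geometries from B3LYP-D3(BJ)/def2-SVP throughout: electronic energies in the gas phase, with barriers from the minimum at the reactant end of the path. From B3LYP/def2-SVP to B3LYP-D3(BJ)/def2-SVP this step's barrier goes from 52.7 kcal/mol to 52.4 kcal/mol: by -0.3 kcal/mol. Its class, 419 steps computed alike, has a median of -0.5 kcal/mol for that change, with eight of ten from -1.5 kcal/mol to +0.1 kcal/mol: this step lies inside that span. A small median move, -0.5 kcal/mol: the allowance is what to mind; what carries over to a next step computed alike is the barrier at B3LYP/def2-SVP plus the class's median, with an allowance of 1.0 kcal/mol, as an estimate of the barrier at B3LYP-D3(BJ)/def2-SVP: the sum lay that near in eight of ten or more of the steps counted. If nothing is added, this step's barrier at B3LYP/def2-SVP is 0.3 kcal/mol off the one at B3LYP-D3(BJ)/def2-SVP; adding the median gives 52.2 kcal/mol and leaves 0.2 kcal/mol: within the allowance. This step belongs to the 419 steps counted.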